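Let us read the drawing together: `[c:8]1([O-:7])c(c(oc2ccccc12)=O)/C=C/C(=O)N1C(=O)C=CCC1.[Br:2][CH2:4]c1ccc(F)cc1>>c12[c:8](c(/C=C/C(N3C(C=CCC3)=O)=O)c(oc1cccc2)=O)[O:7][CH2:4]c1ccc(cc1)F.[Br-:2]`. In the substrate, O7 carries the negative charge and sits on C8, a ring carbon. The ring carbon next to C8 bears the alkene chain that runs to the acyl lactam. In the fluorobenzyl bromide, C4 is a methylene carbon that holds Br2 and a benzene ring with fluorine para to it. Two bonds change as drawn: O7-C4 forms and C4-Br2 breaks.

As drawn, the step is a halide displacement at carbon by an aryloxide.

What should we make of these partners? The forecaster reasoned that charge spread over the conjugated system would make O7 a weak nucleophile for an anion. It reasoned that the step should then have scant driving force to help the barrier. The forecaster thought the ring on C4 would ease the transition state. The forecaster expected the transition state to lie slightly above the separated reactants in electronic energy, and it reasoned that joining two molecules into one would add a free energy cost on top. It expected a central to somewhat late transition state, with C4-Br2 strongly stretched and O7-C4 fairly long.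

Now we turn to the geometry. Our reference for the carbon-bromine bond is a C4-Br2 distance of 1.98 Å in the path's first minimum. For the new carbon-oxygen bond, the reference is an O7-C4 distance of 1.47 Å at the end of the path. The optimised saddle point has O7-C4 measuring 1.95 Å and C4-Br2 at 2.59 Å in the transition state. Regarding the forming bond, the guess of 2.00 Å for O7-C4 came out 0.05 Å too long. The forecast of 2.40 Å for C4-Br2 ended up 0.19 Å too short. The three reacting atoms stand with O7-C4-Br2 at 165° in the transition structure.

What do the bonds look like in electronic terms? Here GFN2-xTB yielded both the charges and the Wiberg bond orders. We read an O7-C4 bond order of 0.36 in the transition structure beside a C4-Br2 bond order of 0.39. And which partner gives electrons? The substrate has given up charge at the transition state, and the fluorobenzyl bromide has taken up charge at the transition state.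

How high is the climb? Throughout, the zero is the isolated molecules, in gas-phase free energy (low modes after Grimme, 1 atm and 298 K), save where noted. The source of both geometries and energies is OrbMol v2, a neural network potential. Our molecules face a barrier of 20.5 kcal/mol. The blind forecast of 17.0 kcal/mol for the barrier turned out 3.5 kcal/mol too low. For the whole step we have a reaction energy that comes to 27.1 kcal/mol between the separated, relaxed molecules of both sides. The barrier comes from a single initial conformer. The potential mimics ωB97M-V/def2-TZVPD.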